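`O=C[C@@]1(F)C[C@@H:1]2[C:5](=O)[O:3][C@H:8]1[CH:4]=[CH:9]2`

Read the drawing from its reacting atoms: C1 and C8 each carry one hydrogen, C1 bears the carbonyl carbon C5 of a ring ester, and C8 bears that ester's oxygen O3: `O=C[C@@]1(F)C[C@@H:1]2[C:5](=O)[O:3][C@H:8]1[CH:4]=[CH:9]2>>O=[C:5]=[O:3].O=C[C@@]1(F)C[CH:1]=[CH:9][CH:4]=[CH:8]1`. As drawn, from left to right, this step is a retro-Diels-Alder loss of carbon dioxide from the bicyclic adduct of a 2-pyrone and an alkene.

The left side is one molecule, in which three bridges join C1 and C8. One bridge is the ester, C5 with O3. Another is the alkene, with C9 on C1 and C4 on C8. The remaining bridge runs from a methylene on C1 to a ring carbon on C8, and that carbon bears a fluorine atom and an aldehyde group. The right side holds two molecules. One is carbon dioxide, made up of C5, O3 and the ester's carbonyl oxygen. The other is a six-membered ring with two double bonds, carrying the fluorine atom and the aldehyde group on one carbon, next to the ring methylene. Two bonds break: C1-C5 and C8-O3. No pair of atoms that stands apart on the left is bonded on the right. C1-C9 and C4-C8 each rise to a double bond, and C9-C4 drops to a single bond. O3-C5 rises to a double bond in the carbon dioxide.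

A reaction energy is the difference between the separate, relaxed molecules of the two sides; only the level of the energy changes: the geometries are those of B3LYP-D3(BJ)/def2-SVP; all energies are electronic energies in the gas phase. This step's reaction energy is -6.0 kcal/mol at M06-2X/def2-TZVP and -5.0 kcal/mol at ωB97M-V/def2-TZVP: a shift of +1.0 kcal/mol. Over 384 counted steps of this class, the shift has its median at +1.8 kcal/mol; +1.4 kcal/mol to +2.4 kcal/mol holds eight of ten; this step, one of those counted, lies under that span. With a further step of this class in hand, the reaction energy at ωB97M-V/def2-TZVP is estimated as the one at M06-2X/def2-TZVP plus 1.8 kcal/mol; the margin is 0.6 kcal/mol (how far the span above reaches from its median); that margin is on the change of level alone. Applied to this step, the rule turns -6.0 kcal/mol into -4.2 kcal/mol (plus 1.8 kcal/mol), where ωB97M-V/def2-TZVP gives -5.0 kcal/mol; 0.8 kcal/mol apart, outside the margin.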